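In `CC[N+:5](=[CH2:7])[O-:9].c1coc([C:6]#[N:8])n1>>CC[N:5]1[CH2:7][N:8]=[C:6](c2ncco2)[O:9]1`, you have to make C7-N8, which joins the methylene carbon to the cyano nitrogen, and O9-C6, which joins the nitrone oxygen to the cyano carbon. The step drawn here, read from left to right, is a 1,3-dipolar cycloaddition of a nitrone to a cyano group.

What do you have on the left? Two separate molecules. One of them, `[CH2:7]=[N+:5]([O-:9])CC`, is the nitrone, with a formal positive charge on N5 and a formal negative charge on O9. Its methylene end is C7, double-bonded to N5, and an ethyl group stands on N5. The other, `[N:8]#[C:6]c1ncco1`, is an oxazole ring bearing the cyano group, in which C6 is triple-bonded to N8. Where is that group attached? C6 hangs on the ring carbon between the ring oxygen and the ring nitrogen.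

What do you have on the right? One molecule, `CC[N:5]1[CH2:7][N:8]=[C:6](c2ncco2)[O:9]1`, with a new five-membered ring of one oxygen, two nitrogens and two carbons. And which bonds are gone? None breaks outright, as drawn. C7-N5 drops to a single bond, and N8-C6 drops to a double bond. What has become of the formal charges? The product carries none, on N5 or on O9.

Both reaction energies are taken between the separate, relaxed molecules of the two sides, the reactant side's energy being taken off the product side's; in this class two molecules become one; the geometries, the harmonic frequencies and the energies all come from one level, B3LYP-D3(BJ)/def2-SVP in the gas phase. In electronic energy the reaction energy is -29.1 kcal/mol, with zero-point energy -25.6 kcal/mol: this step's correction comes to +3.5 kcal/mol. Every vibration keeps some energy even at absolute zero, its zero-point energy; where two molecules join, part of their translation and rotation turns into new vibrations, which add to the product side's zero-point energy. Class aside, over 22,029 computed steps in which two molecules become one, none larger than 28 non-hydrogen atoms, the median correction is +4.5 kcal/mol, four in five from +3.4 kcal/mol to +5.6 kcal/mol; for a step whose class is not counted, that gives: electronic reaction energy plus 4.5 kcal/mol, margin 1.1 kcal/mol. That margin comes from the classes counted, most of them cycloadditions, and holds less often outside them. Within the class, over 67 counted steps, the correction has its median at +3.6 kcal/mol; +3.3 kcal/mol to +3.8 kcal/mol holds four of five; this step lies inside that range. Knowing the class sharpens the estimate: add 3.6 kcal/mol to the electronic reaction energy of a further step to reach the one with zero-point energy, margin 0.3 kcal/mol, that range's farthest reach from its median; the margins told here describe the correction's spread, not the reaction energy's accuracy. The coarser rule, worked on this step, gives -24.6 kcal/mol where the calculation has -25.6 kcal/mol: 1.0 kcal/mol apart, inside the coarser rule's margin of 1.1 kcal/mol. With the class's median instead, -29.1 kcal/mol plus 3.6 kcal/mol makes -25.5 kcal/mol, 0.1 kcal/mol away from the computed -25.6 kcal/mol, inside the class's margin of 0.3 kcal/mol; the nearer estimate is the class's.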